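Start with the groups that sit on and next to the reacting atoms, as drawn: `C[N+:5]([C-:6](c1ccncc1)[CH:3]=[CH2:1])=[CH2:8]>>C[N:5]1[C:6](c2ccncc2)=[CH:3][CH2:1][CH2:8]1`. As drawn, from left to right, this step is a 1,5-electrocyclisation of a C-vinyl azomethine ylide. On the left stands one open-chain molecule with two formal charges, plus on N5 and minus on C6, and neutral overall. N5 carries a methyl group and is double-bonded to C8, a methylene end. C6 carries a pyridine ring, joined through the ring carbon opposite the ring nitrogen. C6 also holds a vinyl group, whose inner carbon is C3 and whose methylene end is C1. The two methylene ends, C1 and C8, are the atoms that meet. On the right stands one molecule with no formal charge anywhere. It has a five-membered ring made of one nitrogen and four carbons. The new bond is C1-C8, the one bond that forms, and it joins the two former methylene ends as neighbouring ring members. N5-C8 drops to a single bond. C3-C1 drops to a single bond as well. C6-C3 rises to a double bond, and this is the one double bond of the new ring. The level is B3LYP-D3(BJ)/def2-SVP in the gas phase, for geometries and harmonic frequencies too; the two reaction energies told here are taken between the reactant and the product, each at its lowest located minimum, as the product side's energy less the reactant side's; throughout this class one molecule becomes another; 298.15 K, every species an ideal gas at 1 atm. The electronic reaction energy of this step, -37.7 kcal/mol, becomes -35.1 kcal/mol in free energy: the correction amounts to +2.6 kcal/mol. By itself the entropy term is +1.1 kcal/mol: no molecule is gained or lost, so little free motion is traded for vibration or back; the rest of the correction, +1.5 kcal/mol, is zero-point energy and thermal enthalpy. Over all 14,077 computed steps in which one molecule becomes another, whatever their class, none larger than 26 non-hydrogen atoms, the median correction is 0.0 kcal/mol, four in five from -1.7 kcal/mol to +2.8 kcal/mol; for any such step of a class not counted here the electronic reaction energy stands as the estimate; margin 2.8 kcal/mol. Within the class, over 124 counted steps, the correction has its median at +2.7 kcal/mol; +2.1 kcal/mol to +3.2 kcal/mol holds four of five; the step told here stands inside that range. With the class known, add 2.7 kcal/mol to a further step's electronic reaction energy to get the one in free energy, with a margin of 0.6 kcal/mol, that range's farthest reach from its median; neither margin says how accurate a reaction energy is at this level: each measures the spread of the correction. On this step the coarser rule adds nothing: -37.7 kcal/mol against -35.1 kcal/mol computed, 2.6 kcal/mol apart, inside the coarser rule's margin of 2.8 kcal/mol. With the class's median instead, -37.7 kcal/mol plus 2.7 kcal/mol makes -35.0 kcal/mol, 0.1 kcal/mol away from the computed -35.1 kcal/mol, inside the class's margin of 0.6 kcal/mol; on this step the class's rule is the closer of the two.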